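Let us start with what is drawn on the board. One partner is `Clc1cccc([C:4]#[N+:2][O-:5])c1`: a linear carbon-nitrogen-oxygen unit in which C4 is triply bonded to N2, N2 carries a formal positive charge and O5 a formal negative one. C4 is attached to a benzene ring that bears a chlorine in the meta position. The other partner is `C[C:3]1=[CH:6]C1`, a three-membered carbon ring with one double bond, C3-C6. C3 carries a methyl group, C6 carries a hydrogen, and both are tied to the same ring methylene.

Now the product, `C[C@@:3]12C[C@@H:6]1[O:5][N:2]=[C:4]2c1cccc(Cl)c1`. We see two new bonds: C4-C3 forms and O5-C6 forms. That puts the aryl-bearing carbon onto the methyl-bearing carbon, and the oxygen onto the carbon with the hydrogen. The triple bond C4-N2 drops to a double bond, and C3-C6 drops to a single bond. What comes out is a five-membered ring fused to the three-membered one along C3-C6. The reacting atoms C4, N2, O5, C6 and C3 make a ring of five at the transition state.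

So we write our questions next to the drawing. How high is the climb? Where along the bond changes does the top of it lie? How long are the two new bonds there, and what do they look like once the energy has gone below the starting complex?

We need our conventions on the board: unless something else is named, an energy here is an electronic energy at B3LYP-D3(BJ)/def2-SVP in the gas phase, and a barrier is counted from the complex of the two partners; and by bond order is meant the Wiberg bond order in the IAO basis.

We walk the path from the reactant end and stop where the energy is at its top, looking at the two gaps between the partners, the carbon-carbon one and the oxygen-carbon one. The calculation finds that 24% into the stretch of the path in which the bonds change, the electronic energy at B3LYP-D3(BJ)/def2-SVP in the gas phase stands at 14.5 kcal/mol above the complex of the two partners; C4-C3 is 2.30 Å long (bond order 0.23), O5-C6 is 2.37 Å long (0.19). On the location of the saddle point, the transition state comes at 24% of the stretch of the path in which the bonds change, and judged by how far the bond changes have come, the transition state is early.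

That top is the barrier itself, so we write it down as such: the computed value is a 14.5 kcal/mol barrier in electronic energy above the complex of the two partners at B3LYP-D3(BJ)/def2-SVP in the gas phase. A single point on the same geometry comes out as a 16.1 kcal/mol barrier in electronic energy above the complex of the two partners at ωB97M-V/def2-TZVP//B3LYP-D3(BJ)/def2-SVP in the gas phase.

Is there any stop on the way, any intermediate to draw? According to the computed profile, the path runs in one stage.

We move on toward the product end and look at the same two contacts again, now on the far side of the top, with the five-membered ring closing. At our second stop, 77% into the stretch of the path in which the bonds change, the electronic energy at B3LYP-D3(BJ)/def2-SVP in the gas phase stands at 25.8 kcal/mol below the complex of the two partners; C4-C3 is 1.66 Å long (bond order 0.89), O5-C6 is 1.85 Å long (0.73).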